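A: Start with `[CH2:1]=[CH:5][CH2:2][O:10][c:8]1cc[cH:3][cH:9][c:11]1OC(F)(F)F`. O10 sits on ring carbon C8 and carries the allyl chain C2, C5, C1. The neighbouring ring carbon C11 bears the trifluoromethoxy group, and C9 and C3 continue the ring beyond it.

B: Which bonds must change to reach `C=CC[C@]1(OC(F)(F)F)C=CC=CC1=O`?

A: C11-C1 forms and O10-C2 breaks. C8-O10 rises to a double bond, and so does C2-C5, while C5-C1 drops to a single bond. In the product C11 has four substituents and no hydrogen.

B: And the shape at the saddle point?

A: Six of the labelled atoms, O10, C2, C5, C1, C11 and C8, make a ring there, in the boat form.

B: What would one say from the drawings alone?

A: The forecaster reasoned that the boat should cost extra over a chair alternative. It thought that the trifluoromethoxy group on C11 would give the new quaternary centre no help, and that it would push the barrier up somewhat. For the reaction energy, the forecaster argued that the ring's special stabilisation would be lost for good, since the product could not tautomerise back. The new carbonyl group was expected to repay only part of that loss, so the forecaster expected an energy cost overall.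

B: Then fix the convention for the energies.

A: Here barriers are counted from the reactant at its lowest located minimum; unless something else is named they are given in electronic energy, in the gas phase, at ωB97M-V/def2-TZVP//B3LYP-D3(BJ)/def2-SVP. For this saddle point the calculation finds a barrier in electronic energy above the reactant at its lowest located minimum at ωB97M-V/def2-TZVP//B3LYP-D3(BJ)/def2-SVP in the gas phase that comes to 44.4 kcal/mol.

B: How does that sit with the estimate?

A: The blind forecast of 36.0 kcal/mol for the barrier in electronic energy above the reactant at its lowest located minimum at ωB97M-V/def2-TZVP//B3LYP-D3(BJ)/def2-SVP in the gas phase came out 8.4 kcal/mol too low. On the energy balance of the two sides, the blind forecast of 7.0 kcal/mol for the reaction energy in electronic energy between the separate, relaxed molecules of the two sides at ωB97M-V/def2-TZVP//B3LYP-D3(BJ)/def2-SVP in the gas phase came out 3.5 kcal/mol too low.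

B: Now change the kind of energy, one at a time.

A: Zero-point energy is the vibrational energy that a molecule keeps even in its lowest quantum state. With that correction, going from electronic energy to electronic energy with zero-point energy at B3LYP-D3(BJ)/def2-SVP in the gas phase lowers the barrier, counted from the reactant at its lowest located minimum, by 1.8 kcal/mol. One kind further, going from electronic energy to enthalpy at B3LYP-D3(BJ)/def2-SVP in the gas phase lowers the barrier, counted from the reactant at its lowest located minimum, by 2.1 kcal/mol.

B: And free energy?

A: In the harmonic treatment, going from electronic energy to free energy (harmonic, 1 atm) at B3LYP-D3(BJ)/def2-SVP in the gas phase moves the barrier, counted from the reactant at its lowest located minimum, by 0.1 kcal/mol, which counts as about the same.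

B: With the low modes handled after Grimme and the other standard state?

A: That version of the same saddle point has a barrier in free energy (low modes after Grimme, 1 M) above the reactant at its lowest located minimum at ωB97M-V/def2-TZVP//B3LYP-D3(BJ)/def2-SVP in the gas phase that comes to 43.5 kcal/mol.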